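Start with the groups in `CC(C)O[C:3]1=[C:2](Cl)[C@H:5]2CC[C@@H:1]1[C:9]2=[O:6]>>CC(C)O[C:3]1=[CH:1]CC[CH:5]=[C:2]1Cl.[C-:9]#[O+:6]`: an isopropoxy group, bound through its oxygen, on C3, a chlorine on C2, and a double bond joining those two carbons. The other ring neighbour of C3 is C1, and the other ring neighbour of C2 is C5. C1 and C5 are the bridgeheads of the bicycle, each with one hydrogen and each a stereocentre as drawn. Both bridgeheads are tied to C9, the carbonyl carbon, a one-atom bridge that carries O6. The remaining link between them is a chain of two methylene groups, unlabelled and untouched in this step. Counting the skeleton gives seven ring carbons: a six-membered ring of C1, C3, C2, C5 and the two methylene carbons, spanned by C9.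

Now the product side. C9 is gone from the ring: carbon monoxide leaves, and the six-membered ring remains as a diene. One molecule becomes two. C5-C9 breaks and C1-C9 breaks, so two bonds are lost, both at the same carbon. C9-O6 rises to a triple bond, drawn with a formal negative charge on C9 and a formal positive charge on O6. Now count valences around the ring. C1 and C5 each lose a bond to carbon and each gets a double bond in its place: C3-C1 rises to a double bond, and so does C5-C2. C2-C3 drops to a single bond. The diene runs C1, C3, C2, C5, with C3 and C2 in its middle, and the isopropoxy group and the chlorine stay on the carbons that held them. No hydrogen moves, and no new bond between two separate atoms appears as drawn: every change in the ring is a change of order.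

How high is the barrier for this extrusion?

No structure was relaxed in a solvent: each number there rests on single points at the gas-phase geometries and is set against the gas phase; energies are electronic, at B3LYP-D3(BJ)/def2-SVP, the barrier counted from the minimum at the reactant end of the path; 0.5 kcal/mol or less counts as about the same. The calculation gives this extrusion a barrier of 34.0 kcal/mol in the gas phase. In acetonitrile the conductor-like model raises the barrier by 1.5 kcal/mol and SMD raises it by 2.8 kcal/mol. In toluene the conductor-like model raises the barrier by 0.9 kcal/mol and SMD raises it by 2.2 kcal/mol. Of the two solvents in the conductor-like model, acetonitrile gives the higher barrier, by 0.6 kcal/mol. Charges are IAO charges. The labelled atoms are the ring carbons C1, C2, C3 and C5, the bridge carbon C9 and its oxygen O6: C5-C9 and C1-C9 break, C5-C2 and C3-C1 rise to double bonds, C2-C3 drops to a single bond, and C9-O6 rises to a triple bond. The labelled atoms bear 0.39 e less charge, whatever its sign, at the transition state than at the reactant end of the path. In every 100 steps computed alike whose labelled atoms bear over 0.10 e less charge, signs aside, at the transition state, acetonitrile in the conductor-like model lowers the barrier in 31, raises it in 33 and leaves it about the same in 36: this step belongs to the 33 with the higher barrier; in SMD acetonitrile raises this step's barrier.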